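Let us put the drawing on the board: `C1CC([C:4](=[CH2:3])[CH2:6][O:8][C:9]#[N:1])C1>>C1CC([C:4]([CH2:3][N:1]=[C:9]=[O:8])=[CH2:6])C1`. C4 carries the cyclobutyl ring and is double-bonded to C3, a methylene end. C4 is also single-bonded to C6, a second methylene carbon. C6 bears the oxygen O8, and O8 bears the cyano group, with C9 triple-bonded to the terminal nitrogen N1. As drawn, from left to right, this step is a [3,3]-sigmatropic rearrangement of an allylic cyanate or thiocyanate to an isocyanate or isothiocyanate.

Comparing the two sides, we see that N1-C3 forms and O8-C6 breaks. In the same step C9-O8 rises to a double bond, C6-C4 rises to a double bond, N1-C9 drops to a double bond, and C4-C3 drops to a single bond. The reacting atoms form a ring of six atoms: N1, C9, O8, C6, C4 and C3.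

What should we look for? The forecaster reasoned that a shift with one bond breaking and one forming should pass no intermediate and run in one continuous stage. The forecaster reasoned that the isocyanate would spread its pi bonding over the cumulene and place the oxygen in a doubly bonded position, so the step should be strongly downhill. It expected such a step to reach its transition state early. The forecaster pictured the allyl unit carrying partial positive charge and the cyanate fragment partial negative charge. It reasoned that the carbon-oxygen bond to C6 should lengthen appreciably while the new bond to C3 would still be long; cleavage should lead and bond formation should lag. The forecaster judged that the low cost of a six-atom shift and the weak carbon-oxygen bond should combine with the driving force to fix the height of the barrier.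

Before any energy goes on the board, we agree on one convention: unless something else is named, an energy here is an electronic energy at B3LYP-D3(BJ)/def2-SVP in the gas phase and a barrier is counted from the minimum at the reactant end of the path. For the bonds, by bond order is meant the Wiberg bond order in the IAO basis, by charge the IAO charge.

We start with the shape of the path. The blind forecast that the path would run in one stage holds: the path has a single stage.

Let us keep our eyes on N1-C3 and O8-C6 as we walk it: once 3% of the stretch of the path in which the bonds change lies behind, the electronic energy at B3LYP-D3(BJ)/def2-SVP in the gas phase has come to 8.1 kcal/mol above the minimum at the reactant end of the path; N1-C3 measures 2.75 Å (bond order 0.03), O8-C6 measures 1.57 Å (0.76).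

Where does the transition state lie? The transition state is reached at 34% of the stretch of the path in which the bonds change.

How high is that pass? The calculation gives a 20.6 kcal/mol barrier in electronic energy above the minimum at the reactant end of the path at ωB97M-V/def2-TZVP//B3LYP-D3(BJ)/def2-SVP in the gas phase. The path's own profile has a 16.4 kcal/mol barrier in electronic energy above the minimum at the reactant end of the path at B3LYP-D3(BJ)/def2-SVP in the gas phase. The blind forecast of 21.0 kcal/mol for the barrier in electronic energy above the minimum at the reactant end of the path at B3LYP-D3(BJ)/def2-SVP in the gas phase turned out 4.6 kcal/mol too high.

Do the bonds change together or one after the other? The blind forecast that O8-C6 would change before N1-C3 along the path holds: along the path N1-C3 lags behind O8-C6. O8-C6 is half changed at 28% of the stretch of the path in which the bonds change, and N1-C3 is half changed at 62% of that stretch.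

We go back to the transition state and look at N1-C3 and O8-C6 once more: once 34% of the stretch of the path in which the bonds change lies behind, the electronic energy at B3LYP-D3(BJ)/def2-SVP in the gas phase has come to 16.4 kcal/mol above the minimum at the reactant end of the path; N1-C3 measures 2.43 Å (bond order 0.19), O8-C6 measures 2.03 Å (0.35).

How much of their change have the two bonds made there? The blind forecast that the transition state would be early holds: at the transition state the two forming and breaking bonds stand, on average, at 39% of their change in bond order; under 40% counts as early and over 60% as late, so it is early; the per cent of the stretch measures something else, the place on the way.

What remains? At 34% of the stretch of the path in which the bonds change, the path is not yet at its end: the energy there lies 45.4 kcal/mol above the minimum at the product end of the path. The whole step carries a -29.0 kcal/mol reaction energy in electronic energy between the minima at the two ends of the path at B3LYP-D3(BJ)/def2-SVP in the gas phase.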